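How far does the barrier of this step differ from one level of theory to another?

Start with the drawing: `C1C[N+:4]([O-:2])=[CH:3]C1.CCC[C:5]#[C:6]C>>CCC[C:5]1=[C:6](C)[O:2][N:4]2CCC[C@H:3]21`. On the left, C3 carries one hydrogen and is double-bonded to N4, and three methylene groups link these two atoms into a ring of five atoms. N4 holds the positive charge and bears O2, which holds the negative charge. In the other molecule, C5 and C6 are the two ends of a triple bond: C5 carries a propyl chain and C6 a methyl group.

Now read across the arrow. C3-C5 forms and O2-C6 forms. C3-N4 drops to a single bond, and C5-C6 is a triple bond on the left and a double bond on the right. The product has a second ring of five atoms, made of O2, N4, C3, C5 and C6, fused to the first ring along C3-N4. The propyl chain therefore ends up next to C3, and the methyl group next to O2.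

The step drawn here, read from left to right, is a 1,3-dipolar cycloaddition of a nitrone to an alkyne.

The saddle point and the minima on both sides were optimised at B3LYP-D3(BJ)/def2-SVP, and at the saddle point the reacting atoms form a ring of five atoms. Every other level is a single point on those same structures. The setting, unless another is named: electronic energy, B3LYP-D3(BJ)/def2-SVP, the gas phase, with a barrier measured from the separated molecules.

What does a swap of basis set alone do to the barrier? What does a swap of functional do? And what of the levels that differ from the geometry's own level in both?

Begin with the level that swaps only the basis set. Going from B3LYP-D3(BJ)/def2-SVP to B3LYP-D3(BJ)/6-31G(d)//B3LYP-D3(BJ)/def2-SVP, in electronic energy in the gas phase, moves the barrier, counted from the separated molecules, by 0.1 kcal/mol: the two values count as about the same. Now hold that basis set and change the functional. Going from B3LYP-D3(BJ)/def2-SVP to M06-2X/6-31G(d)//B3LYP-D3(BJ)/def2-SVP, in electronic energy in the gas phase, raises the barrier, counted from the separated molecules, by 2.2 kcal/mol. Two levels remain, each with another functional and another basis set. For the first of them, going from B3LYP-D3(BJ)/def2-SVP to ωB97M-V/def2-TZVP//B3LYP-D3(BJ)/def2-SVP, in electronic energy in the gas phase, raises the barrier, counted from the separated molecules, by 4.6 kcal/mol. Finally, going from B3LYP-D3(BJ)/def2-SVP to ωB97X-D/def2-TZVP//B3LYP-D3(BJ)/def2-SVP, in electronic energy in the gas phase, raises the barrier, counted from the separated molecules, by 6.9 kcal/mol.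

Now for the barriers themselves, with the geometry's own level at the head of the line. Level after level on the same structures (the saddle point and the minima on both sides, from B3LYP-D3(BJ)/def2-SVP), the barrier in electronic energy above the separated molecules in the gas phase reads 10.4 kcal/mol at B3LYP-D3(BJ)/def2-SVP, 10.3 kcal/mol at B3LYP-D3(BJ)/6-31G(d), 12.6 kcal/mol at M06-2X/6-31G(d), 15.0 kcal/mol at ωB97M-V/def2-TZVP and 17.3 kcal/mol at ωB97X-D/def2-TZVP.

And the energy of the whole step, from the two molecules on the left to the product? The geometry's own level gives a -48.2 kcal/mol reaction energy at B3LYP-D3(BJ)/def2-SVP in the gas phase, in electronic energy, between the separate, relaxed molecules of the two sides. With the basis set swapped, the step comes to a -50.0 kcal/mol reaction energy at B3LYP-D3(BJ)/6-31G(d)//B3LYP-D3(BJ)/def2-SVP in the gas phase, in electronic energy, between the separate, relaxed molecules of the two sides. Holding that basis set and changing the functional yields a -54.4 kcal/mol reaction energy at M06-2X/6-31G(d)//B3LYP-D3(BJ)/def2-SVP in the gas phase, in electronic energy, between the separate, relaxed molecules of the two sides. The two remaining levels give a -49.7 kcal/mol reaction energy at ωB97M-V/def2-TZVP//B3LYP-D3(BJ)/def2-SVP in the gas phase, in electronic energy, between the separate, relaxed molecules of the two sides and a -46.8 kcal/mol reaction energy at ωB97X-D/def2-TZVP//B3LYP-D3(BJ)/def2-SVP in the gas phase, in electronic energy, between the separate, relaxed molecules of the two sides.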